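In `COc1cccc([CH:4]=[CH2:10])c1.C[C:6](=[O:8])[O:3][OH:2]>>COc1cccc([C@H:4]2[CH2:10][O:2]2)c1.C[C:6]([OH:8])=[O:3]` the bonds to make are C10-O2, C4-O2 and H2-O8, and the bonds to break are O2-H2 and O2-O3. Reading the drawing as someone who makes molecules, I see O2 leave the peracid and end up bonded to both C4 and C10, which closes a three-membered ring on the carbon chain of the styrene-type alkene. H2 goes from O2 to O8. On the acid side, O3-C6 rises to a double bond and C6-O8 drops to a single bond, and on the alkene side C10-C4 drops to a single bond. As drawn, from left to right, this step is an epoxidation of an alkene by a peracid (the Prilezhaev reaction).

The saddle point and the minima on both sides were optimised at B3LYP-D3(BJ)/def2-SVP in gas phase, and every other level here is a single point on those geometries. How high is the barrier at the level that found the saddle point? What does each of the other levels give for that same saddle point? And how far does each of those numbers stand from the starting one?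

Unless the sentence names something else, read every energy as electronic energy at B3LYP-D3(BJ)/def2-SVP in the gas phase and every barrier as measured from the separated molecules. For this saddle point, the starting figure is a 9.4 kcal/mol barrier above the separated molecules, in electronic energy at B3LYP-D3(BJ)/def2-SVP in the gas phase. Changing only the basis set on those geometries gives a 7.6 kcal/mol barrier above the separated molecules, in electronic energy at B3LYP-D3(BJ)/6-31G(d)//B3LYP-D3(BJ)/def2-SVP in the gas phase. A second functional comes with two basis sets, and the first of them gives a 23.5 kcal/mol barrier above the separated molecules, in electronic energy at M06-2X/6-311+G(d,p)//B3LYP-D3(BJ)/def2-SVP in the gas phase. Its second basis set gives a 26.1 kcal/mol barrier above the separated molecules, in electronic energy at M06-2X/def2-TZVP//B3LYP-D3(BJ)/def2-SVP in the gas phase. A third functional also comes with two basis sets. Its first basis set gives a 20.7 kcal/mol barrier above the separated molecules, in electronic energy at ωB97X-D/def2-SVP//B3LYP-D3(BJ)/def2-SVP in the gas phase, and the calculation closes this series with a 22.2 kcal/mol barrier above the separated molecules, in electronic energy at ωB97X-D/def2-TZVP//B3LYP-D3(BJ)/def2-SVP in the gas phase.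

What does the whole step come to, once the products stand apart? The optimised minima start this series with a reaction energy that comes to -46.6 kcal/mol between the separate, relaxed molecules of the two sides, in electronic energy at B3LYP-D3(BJ)/def2-SVP in the gas phase. The single point with the changed basis set gives a reaction energy that comes to -45.0 kcal/mol between the separate, relaxed molecules of the two sides, in electronic energy at B3LYP-D3(BJ)/6-31G(d)//B3LYP-D3(BJ)/def2-SVP in the gas phase. The second functional gives a reaction energy that comes to -54.3 kcal/mol between the separate, relaxed molecules of the two sides, in electronic energy at M06-2X/6-311+G(d,p)//B3LYP-D3(BJ)/def2-SVP in the gas phase, and with its other basis set a reaction energy that comes to -52.4 kcal/mol between the separate, relaxed molecules of the two sides, in electronic energy at M06-2X/def2-TZVP//B3LYP-D3(BJ)/def2-SVP in the gas phase. The third functional gives a reaction energy that comes to -53.0 kcal/mol between the separate, relaxed molecules of the two sides, in electronic energy at ωB97X-D/def2-SVP//B3LYP-D3(BJ)/def2-SVP in the gas phase, and with its other basis set a reaction energy that comes to -50.0 kcal/mol between the separate, relaxed molecules of the two sides, in electronic energy at ωB97X-D/def2-TZVP//B3LYP-D3(BJ)/def2-SVP in the gas phase.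

That leaves the gap between the starting barrier and each single point, taken in the same order. For the changed basis set, going from B3LYP-D3(BJ)/def2-SVP to B3LYP-D3(BJ)/6-31G(d)//B3LYP-D3(BJ)/def2-SVP, in electronic energy in the gas phase, lowers the barrier, counted from the separated molecules, by 1.8 kcal/mol. For the second functional, going from B3LYP-D3(BJ)/def2-SVP to M06-2X/6-311+G(d,p)//B3LYP-D3(BJ)/def2-SVP, in electronic energy in the gas phase, raises the barrier, counted from the separated molecules, by 14.1 kcal/mol. With its other basis set, going from B3LYP-D3(BJ)/def2-SVP to M06-2X/def2-TZVP//B3LYP-D3(BJ)/def2-SVP, in electronic energy in the gas phase, raises the barrier, counted from the separated molecules, by 16.7 kcal/mol. For the third functional, going from B3LYP-D3(BJ)/def2-SVP to ωB97X-D/def2-SVP//B3LYP-D3(BJ)/def2-SVP, in electronic energy in the gas phase, raises the barrier, counted from the separated molecules, by 11.3 kcal/mol. With its other basis set, going from B3LYP-D3(BJ)/def2-SVP to ωB97X-D/def2-TZVP//B3LYP-D3(BJ)/def2-SVP, in electronic energy in the gas phase, raises the barrier, counted from the separated molecules, by 12.8 kcal/mol.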